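The bonds to make and break can be read off `CS[C:3](=[S:7])[O:6][CH2:4]/[CH:9]=[CH:8]/F>>CS[C:3]([S:7][C@H:8](F)[CH:9]=[CH2:4])=[O:6]`: S7-C8 forms and O6-C4 breaks. As drawn, from left to right, this step is a [3,3] rearrangement of an O-allylic thiono compound to the S-allylic thiolo compound, drawn as one step.

Next come the neighbours of these bonds. S7 is doubly bonded to C3, which also carries O6 and a methylthio group. O6 is joined to the methylene carbon C4, and C4 to C9, which is doubly bonded to C8, the carbon that bears fluorine. In the product, C3-O6 rises to a double bond, S7-C3 drops to a single bond, C4-C9 rises to a double bond and C9-C8 drops to a single bond.

What does the saddle point look like? S7, C3, O6, C4, C9 and C8 form the ring of six reacting atoms, and at the transition state that ring is a boat. The optimised structure has 2.59 Å for S7-C8 and 1.98 Å for O6-C4 at the transition state. The end points of these two bonds are O6-C4 at 1.45 Å at the reactant end of the path and S7-C8 at 1.86 Å at the product end of the path.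

How far has each bond come? The bond orders are of Wiberg's kind, in the IAO basis and the charges are IAO charges, at B3LYP-D3(BJ)/def2-SVP. In these terms, O6-C4 has covered 60% of the way to its product bond order at the transition state, and S7-C8 has covered 31% of the way to its product bond order. Around the ring, the transition state has C3-O6 with a bond order of 1.48 and S7-C3 with a bond order of 1.33. On the carbon chain it has C4-C9 with a bond order of 1.42 and C9-C8 with a bond order of 1.44.

Where between reactant and product does this point lie? The two forming and breaking bonds have made 46% of their change in bond order on average, and the transition state is central.

Does an intermediate interrupt the path, and which bond moves first? The path runs in one stage, and along the path O6-C4 changes before S7-C8.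

Where does the charge go as the ring reorganises? The calculation has O6 with a charge of -0.30 e at the reactant end of the path and O6 with a charge of -0.39 e at the transition state. For C8, the carbon that bears fluorine, the pair is C8 with a charge of 0.18 e at the reactant end of the path and C8 with a charge of 0.25 e at the transition state. S7 has S7 with a charge of -0.21 e at the reactant end of the path and S7 with a charge of -0.22 e at the transition state.

How high is the pass? The level is ωB97M-V/def2-TZVP//B3LYP-D3(BJ)/def2-SVP in the gas phase, the energies are given in electronic energy and a barrier is counted from the minimum at the reactant end of the path, unless something else is named. The climb comes out in the calculation as a 30.7 kcal/mol barrier at ωB97M-V/def2-TZVP//B3LYP-D3(BJ)/def2-SVP in the gas phase, in electronic energy, above the minimum at the reactant end of the path.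

Where does the step end? The computed profile closes with a -8.3 kcal/mol reaction energy at ωB97M-V/def2-TZVP//B3LYP-D3(BJ)/def2-SVP in the gas phase, in electronic energy, between the minima at the two ends of the path.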